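`Cl[C:1]([C@@H:2](c1ccccc1)[CH2:9][CH:3]=[CH2:8])=[CH2:6]`

The ring in which the bonds change holds six atoms, C6, C1, C2, C9, C3 and C8, and the step as drawn is `Cl[C:1]([C@@H:2](c1ccccc1)[CH2:9][CH:3]=[CH2:8])=[CH2:6]>>Cl/[C:1](=[CH:2]\c1ccccc1)[CH2:6][CH2:8][CH:3]=[CH2:9]`. In the reactant, C1 carries the chlorine and a double bond to the methylene end C6, C2 carries the phenyl group and a hydrogen, and C9 links C2 to C3, which bears the terminal double bond to C8. Reading the two sides against each other, C8-C6 forms and C9-C2 breaks. C1-C6 drops to a single bond, and C8-C3 drops to a single bond. C2-C1 rises to a double bond, and C3-C9 rises to a double bond. C1 keeps the chlorine and C2 keeps the phenyl group. As drawn, from left to right, this step is a Cope rearrangement. At the saddle point, the six atoms lie roughly as in the chair form of cyclohexane. How high is the barrier of this saddle point, and how does its number change with the kind of energy quoted?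

Here the level is ωB97M-V/def2-TZVP//B3LYP-D3(BJ)/def2-SVP in the gas phase, energies are told in electronic energy and a barrier is measured from the reactant at its lowest located minimum, save where something else is named. For this saddle point the calculation gives a barrier of 36.0 kcal/mol at ωB97M-V/def2-TZVP//B3LYP-D3(BJ)/def2-SVP in the gas phase, in electronic energy, above the reactant at its lowest located minimum. The next kind of energy places it at a barrier of 35.3 kcal/mol at ωB97M-V/def2-TZVP//B3LYP-D3(BJ)/def2-SVP in the gas phase, in electronic energy with zero-point energy, above the reactant at its lowest located minimum. Going from electronic energy to electronic energy with zero-point energy at B3LYP-D3(BJ)/def2-SVP in the gas phase moves the barrier, counted from the reactant at its lowest located minimum, by 0.7 kcal/mol: the two values count as about the same. Enthalpy comes next, with a barrier of 34.6 kcal/mol at ωB97M-V/def2-TZVP//B3LYP-D3(BJ)/def2-SVP in the gas phase, in enthalpy, above the reactant at its lowest located minimum. Going from electronic energy to enthalpy at B3LYP-D3(BJ)/def2-SVP in the gas phase lowers the barrier, counted from the reactant at its lowest located minimum, by 1.4 kcal/mol. The harmonic free energy stands at a barrier of 37.1 kcal/mol at ωB97M-V/def2-TZVP//B3LYP-D3(BJ)/def2-SVP in the gas phase, in free energy (harmonic, 1 atm), above the reactant at its lowest located minimum. Going from electronic energy to free energy (harmonic, 1 atm) at B3LYP-D3(BJ)/def2-SVP in the gas phase raises the barrier, counted from the reactant at its lowest located minimum, by 1.1 kcal/mol.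

In the treatment of low modes after Grimme, each vibration's entropy lies between that of a harmonic oscillator and that of a free rotor, the softer the vibration, the closer to the rotor, while zero-point energy and enthalpy stay harmonic. That treatment places the saddle point at a barrier of 36.2 kcal/mol at ωB97M-V/def2-TZVP//B3LYP-D3(BJ)/def2-SVP in the gas phase, in free energy (low modes after Grimme, 1 atm), above the reactant at its lowest located minimum. Going from electronic energy to free energy (low modes after Grimme, 1 atm) at B3LYP-D3(BJ)/def2-SVP in the gas phase moves the barrier, counted from the reactant at its lowest located minimum, by 0.2 kcal/mol: the two values count as about the same.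

The standard state is the remaining choice. With the other standard state, the harmonic free energy comes to a barrier of 37.1 kcal/mol at ωB97M-V/def2-TZVP//B3LYP-D3(BJ)/def2-SVP in the gas phase, in free energy (harmonic, 1 M), above the reactant at its lowest located minimum. The treatment of low modes then yields a barrier of 36.2 kcal/mol at ωB97M-V/def2-TZVP//B3LYP-D3(BJ)/def2-SVP in the gas phase, in free energy (low modes after Grimme, 1 M), above the reactant at its lowest located minimum.

Where does the step lead? The path shows a reaction energy of -4.7 kcal/mol at B3LYP-D3(BJ)/def2-SVP in the gas phase, in electronic energy, between the minima at the two ends of the path. The step ends with a reaction energy of -1.8 kcal/mol at ωB97M-V/def2-TZVP//B3LYP-D3(BJ)/def2-SVP in the gas phase, in electronic energy, between the minima at the two ends of the path.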